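Trust the drawing for connectivity and for nothing beyond it. The reactant `C[C@:7]1([CH:2]=O)[CH:4]=[CH:9][CH:6]=[C:3]1c1ccccn1` is built on a five-membered carbon ring. Its ring carbon C7 has four single bonds: to a methyl group, to the formyl carbon C2, and to the ring atoms C3 and C4. C2 carries one hydrogen and a doubly bonded oxygen. Next to C7 stands C3, which bears a pyridyl group, joined through the carbon beside the pyridine nitrogen, and has a double bond to C6. On the other side, C4 has a double bond to C9, and C6 and C9 are joined by a single bond.

The product `C[C:7]1=[CH:4][CH:9]=[CH:6][C@@:3]1(c1ccccn1)[CH:2]=O` has the formyl carbon C2 on C3, beside the pyridyl group, and C7 keeps its methyl group alone.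

As drawn, from left to right, this step is a [1,5]-sigmatropic shift of an acyl group around a cyclopentadiene ring.

Read off the two drawings, C2-C3 forms and C2-C7 breaks. In the ring, C7-C4 and C6-C9 rise to double bonds, while C3-C6 and C9-C4 drop to single bonds. That much is bookkeeping, and the cost of it stays open.

Now for the terms of the account: here the level is B3LYP-D3(BJ)/def2-SVP in the gas phase, energies are told in electronic energy and a barrier is measured from the minimum at the reactant end of the path, save where something else is named. By bond order is meant the Wiberg bond order in the IAO basis, by charge the IAO charge. The path has a single stage.

How far does C2 stand from C3, and how far from C7, at the opening of the stretch? 1% into the stretch of the path in which the bonds change, the electronic energy at B3LYP-D3(BJ)/def2-SVP in the gas phase stands at 4.2 kcal/mol above the minimum at the reactant end of the path; C2-C3 is 2.30 Å long (bond order 0.07), C2-C7 is 1.57 Å long (0.86).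

Where does the transition state lie? 55% of the stretch of the path in which the bonds change lies before the transition state.

And where does it lie by bond order? The two forming and breaking bonds have made 54% of their change in bond order at the transition state, on average: by that measure (under 40% early, over 60% late) it is central; where it lies on the way, in per cent of the stretch, is another measure.

The atom to check again is C2, with its distances to C3 and C7. 55% into the stretch of the path in which the bonds change, the electronic energy at B3LYP-D3(BJ)/def2-SVP in the gas phase stands at 17.8 kcal/mol above the minimum at the reactant end of the path; C2-C3 is 1.90 Å long (bond order 0.42), C2-C7 is 1.94 Å long (0.38).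

From the point at 55% of that stretch the energy has 11.3 kcal/mol yet to fall to the minimum at the product end of the path. The calculation finds a reaction energy that comes to 6.5 kcal/mol in electronic energy between the minima at the two ends of the path at B3LYP-D3(BJ)/def2-SVP in the gas phase.

How high, then, is the barrier to carrying C2 from C7 over to C3? The computed profile has a barrier that comes to 17.8 kcal/mol in electronic energy above the minimum at the reactant end of the path at B3LYP-D3(BJ)/def2-SVP in the gas phase. Beside it stands a barrier that comes to 18.0 kcal/mol in electronic energy above the minimum at the reactant end of the path at ωB97M-V/def2-TZVP//B3LYP-D3(BJ)/def2-SVP in the gas phase.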